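`CC[CH:9]=[C:3]=O.CC[C:4](C)=[C:8]=O`

An ethyl group and a hydrogen sit on C9, an ethyl group and a methyl group sit on C4, and each of these two carbons is double-bonded to a carbon that carries just an oxygen beside it, C3 and C8 respectively, in `CC[CH:9]=[C:3]=O.CC[C:4](C)=[C:8]=O>>CC[C@H:9]1[C:3](=O)[C@:4](C)(CC)[C:8]1=O`. Reading across the arrow, C9-C8 forms and C3-C4 forms. C9-C3 drops to a single bond, and C4-C8 drops to a single bond. The product has a four-membered carbon ring with two carbonyl groups in it. The step drawn here, read from left to right, is a [2+2] cycloaddition of two ketenes to a cyclobutane-1,3-dione.

How high is the saddle point of this step? What follows is electronic energy at ωB97M-V/def2-TZVP on geometries from B3LYP-D3(BJ)/def2-SVP in the gas phase wherever nothing else is named, with each barrier counted from the separated molecules. For the saddle point that joins these two molecules to the ring, the calculation arrives at a barrier in electronic energy above the separated molecules at ωB97M-V/def2-TZVP//B3LYP-D3(BJ)/def2-SVP in the gas phase that comes to 21.5 kcal/mol.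

Does that figure depend on where the count begins? The same saddle point also carries a barrier in electronic energy above the complex of the two partners at ωB97M-V/def2-TZVP//B3LYP-D3(BJ)/def2-SVP in the gas phase that comes to 24.9 kcal/mol. The distance between the two zeros can also be read at the level that produced the geometries. There, counted from the complex of the two partners the barrier in electronic energy at B3LYP-D3(BJ)/def2-SVP in the gas phase is 5.2 kcal/mol higher than counted from the separated molecules. The depth of the complex is no sharp number here: in a double-zeta basis close partners borrow each other's basis functions, and that lowers both the complex and the transition state by a few kcal/mol against the separated molecules.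

What remains is the level of theory. The structures now stay fixed, and the energy is evaluated anew on each of them. How does the barrier read from one level to the next? On the geometries optimised at B3LYP-D3(BJ)/def2-SVP, the saddle point's and those of the minima on both sides, the barrier in electronic energy above the separated molecules in the gas phase comes to 17.1 kcal/mol at B3LYP-D3(BJ)/def2-SVP, 20.3 kcal/mol at B3LYP-D3(BJ)/def2-TZVP, 15.9 kcal/mol at PBE0-D3(BJ)/def2-TZVP, 19.4 kcal/mol at ωB97X-D/def2-SVP and 21.5 kcal/mol at ωB97M-V/def2-TZVP.

Each of these figures can also be set against the level that supplied the geometries. Beginning with the basis set, going from B3LYP-D3(BJ)/def2-SVP to B3LYP-D3(BJ)/def2-TZVP//B3LYP-D3(BJ)/def2-SVP, in electronic energy in the gas phase, raises the barrier, counted from the separated molecules, by 3.2 kcal/mol. The next comparison carries the opposite sign: going from B3LYP-D3(BJ)/def2-SVP to PBE0-D3(BJ)/def2-TZVP//B3LYP-D3(BJ)/def2-SVP, in electronic energy in the gas phase, lowers the barrier, counted from the separated molecules, by 1.1 kcal/mol. For the remaining comparison, going from B3LYP-D3(BJ)/def2-SVP to ωB97X-D/def2-SVP//B3LYP-D3(BJ)/def2-SVP, in electronic energy in the gas phase, raises the barrier, counted from the separated molecules, by 2.4 kcal/mol.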